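Which bonds change, and between which atoms, in the reaction `C[N-:4][N+:8]#[C:9]c1ccc(F)cc1.C[C:3]#[CH:2]>>C[n:4]1[n:8][c:9](-c2ccc(F)cc2)[c:3](C)[cH:2]1`, and what does each reacting atom carry at the start and at the end?

In the nitrile imine `C[N-:4][N+:8]#[C:9]c1ccc(F)cc1`, a methyl group sits on N4 and a phenyl ring sits on C9, with fluorine at the ring position opposite the one joined to C9. N8 stands between these two atoms and carries no group. N4 is drawn with a formal negative charge and N8 with a formal positive charge; N8 is joined to N4 by a single bond and to C9 by a triple bond. The reacting atoms of this molecule are thus a chain of three, N4, N8 and C9. In the alkyne `[CH:2]#[C:3]C`, C3 and C2 are joined by a triple bond; C3 carries a methyl group, and C2, the terminal carbon, carries a hydrogen.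

The step drawn here, read from left to right, is a 1,3-dipolar cycloaddition of a nitrile imine to an alkyne.

The two ends of the chain, N4 and C9, are the atoms that bond to the alkyne. The labels fix the pairing: C9 bonds to C3, the carbon with the methyl group, and N4 bonds to C2, the carbon with the hydrogen. Two bonds form, C9-C3 and N4-C2, in the same step. C9-N8 and C3-C2, both drawn triple in the reactants, are ring bonds in the product `C[c:3]1[cH:2][n:4](C)[n:8][c:9]1-c1ccc(F)cc1`. That product holds a new five-membered ring of N4, N8, C9, C3 and C2, and its drawing has no formal charges. In this ring N4 bears its methyl group, C9 its fluorophenyl ring, C3 its methyl group and C2 its hydrogen, while N8 bears no group.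

B3LYP-D3(BJ)/def2-SVP, gas phase, for energies, geometries and harmonic frequencies alike; in this class two molecules meet at the saddle point, and both barriers count from the separated molecules. Vibrations keep half a quantum each even at absolute zero: the zero-point energy; its change on the way to the saddle point goes into the barrier. 5.8 kcal/mol in electronic energy, 6.8 kcal/mol with zero-point energy: a correction of +1.0 kcal/mol. In the 108 reactions counted for this class the median correction is +0.8 kcal/mol, four in five from +0.5 kcal/mol to +1.1 kcal/mol. Among these reactions a correction of +0.8 kcal/mol brought the electronic barrier to the one with zero-point energy, within a margin of 0.3 kcal/mol, in at least four cases in five. 5.8 kcal/mol plus 0.8 kcal/mol makes 6.6 kcal/mol; computed: 6.8 kcal/mol; the gap, 0.2 kcal/mol, lies inside the margin.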